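`N#CC[C:2]#[N+:4][S-:5].CC(=O)O[CH:6]=[C:9](C)C>>CC(=O)O[C@@H:6]1[S:5][N:4]=[C:2](CC#N)[C:9]1(C)C`

`N#CC[C:2]#[N+:4][S-:5].C[C:9](C)=[CH:6]C=O>>C[C:9]1(C)[C:2](CC#N)=[N:4][S:5][C@H:6]1C=O`

Each of the two reactions drawn here, read from left to right, is a 1,3-dipolar cycloaddition of a nitrile sulfide to an alkene.

The single change between the two structures is the group on C6: the acetoxy member has an acetoxy group there, attached through its ester oxygen, and the formyl member has a formyl group, attached through its carbonyl carbon. C6 is itself a reacting atom and acquires a new bond, so the changed group sits directly on an atom of the new ring. Both members share one nitrile sulfide, a chain of C2, N4 and S5 with a formal positive charge on N4 and a formal negative charge on S5; C2 carries a cyanomethyl group. The alkene of the acetoxy member is an enol ester, that of the formyl member an unsaturated aldehyde; in each, C9 bears two methyl groups and C6 bears one hydrogen besides the changed group. Two bonds form in both reactions, C2-C9 and S5-C6. C9-C6 drops to a single bond, and C2-N4, drawn triple in the nitrile sulfide, is drawn double in the product. Each product is a five-membered ring of S5, N4, C2, C9 and C6, with the cyanomethyl group on C2, the two methyl groups on C9, and the acetoxy or formyl group on C6.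

Gaps of 1.0 kcal/mol or less are left uncalled; the level and the medium stay the same throughout: B3LYP-D3(BJ)/def2-SVP, in the gas phase; no structure is optimised anew for the other kind of energy: geometries and harmonic frequencies are those of B3LYP-D3(BJ)/def2-SVP; both members' barriers are counted from the separated molecules; 298.15 K and 1 atm, ideal gas, are the conditions of the free energies; two freely moving molecules have become one body at the saddle point, which trades translation and rotation for vibration, and the free energy counts this trade where the electronic energy does not.

In electronic energy, the acetoxy member has a barrier of 3.9 kcal/mol and the formyl member one of 2.6 kcal/mol; the gap is 1.3 kcal/mol, and the lower barrier is the formyl member's.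

In free energy one finds a barrier of 18.8 kcal/mol for the acetoxy member and of 17.6 kcal/mol for the formyl member; the formyl member's is the lower by 1.2 kcal/mol.

With the change of the kind of energy the acetoxy member's barrier moves by +14.9 kcal/mol and the formyl member's by +15.0 kcal/mol; taken as the formyl member's barrier less the acetoxy member's, the gap is -1.3 kcal/mol in electronic energy and -1.2 kcal/mol in free energy, a move of 0.1 kcal/mol.

Over 523 counted pairs, made of 366 reactions of this class, a barrier's move has a median size of 13.0 kcal/mol, a gap's move one of 0.4 kcal/mol, and eight of ten gaps move by no more than 1.0 kcal/mol; where the gap is called in electronic energy, in 284 pairs, the order holds in free energy in 229, turns in 1 and is too close to call in 54; this pair is one of those counted.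

As for a further pair of this class, the gap in free energy is estimated as the gap in electronic energy, plus or minus 1.0 kcal/mol in eight cases of ten; against a gap's 0.4 kcal/mol, a barrier's own median move is 13.0 kcal/mol: twice as much or more; how true the harmonic treatment is lies outside these numbers.

With 0.1 kcal/mol, the move of this pair's gap lies within the allowance of 1.0 kcal/mol; the order of the two holds, with the formyl member the lower in electronic energy as in free energy.

How often such an estimate holds was counted on some computed cases of the class; for further cases it may hold less often.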